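Which bonds have to be made and broken in `COC(=O)[C:9]#[N+:4][S-:2].CO[C:3]1=[CH:7]CCC1=O>>COC(=O)[C:9]1=[N:4][S:2][C@:3]2(OC)C(=O)CC[C@H:7]12`, and what barrier does the calculation give for this step?

As drawn, from left to right, this step is a 1,3-dipolar cycloaddition of a nitrile sulfide to an alkene.

Two bonds have to be made, C9-C7 and S2-C3. As drawn, no bond breaks outright: C9-N4 goes from a triple bond to a double bond, and C7-C3 drops to a single bond.

The nitrile sulfide `COC(=O)[C:9]#[N+:4][S-:2]` is an open chain. C9 carries a methyl ester group and is triple-bonded to N4, and N4 is bonded to S2, the end atom of the chain. N4 carries a formal positive charge and S2 a formal negative charge. C9 and S2, at the two ends of this unit, are the atoms that take the new bonds.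

The alkene `CO[C:3]1=[CH:7]CCC1=O` is a cyclopentenone. Its five-membered ring holds C3, C7, two methylene carbons and a ketone carbon. The two ends of its double bond differ. C3 carries a methoxy group and is bonded directly to the ketone carbon, while C7 carries one hydrogen and is bonded to a methylene carbon. The sulfur end of the chain meets the methoxy-bearing C3, and the ester-bearing C9 meets C7.

New in the product is a five-membered ring of C9, N4, S2, C3 and C7, fused to the carbocycle along C7-C3 and free of formal charges. C3 and C7 are now stereocentres, drawn with defined configuration, with S2 on C3 and C9 on C7.

Geometries from B3LYP-D3(BJ)/def2-SVP; on them electronic energies in the gas phase, barriers from the complex of the two partners. The two molecules first bind to a complex that lies 7.5 kcal/mol below them at B3LYP-D3(BJ)/def2-SVP; the saddle point lies above that complex and 2.8 kcal/mol below the separated molecules: hence the barriers here count from the complex. The depth of the complex is no sharp number here: in a double-zeta basis close partners borrow each other's basis functions, and that lowers both the complex and the transition state by a few kcal/mol against the separated molecules. From B3LYP-D3(BJ)/def2-SVP to ωB97M-V/def2-TZVP this step's barrier goes from 4.7 kcal/mol to 8.9 kcal/mol: by +4.2 kcal/mol. Over 667 steps of the class, computed alike, that change has a median of +2.8 kcal/mol; its middle eight tenths run from +1.7 kcal/mol to +4.0 kcal/mol: this step lies over the upper end of that span. Add the class's median to a barrier at B3LYP-D3(BJ)/def2-SVP: in eight of ten or more of these steps the sum lay within 1.2 kcal/mol of the barrier at ωB97M-V/def2-TZVP; on a next step of the class allow for as much. On this step itself 4.7 kcal/mol with the median added gives 7.5 kcal/mol, 1.4 kcal/mol from the 8.9 kcal/mol at ωB97M-V/def2-TZVP: outside that allowance; with nothing added the two barriers lie 4.2 kcal/mol apart; this step is one of the 667 steps counted.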